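The bonds that have to break in `C[N:1]1[C:2](=O)[CH2:3][C@H:5]1N>>N[CH:5]=[CH2:3].C[N:1]=[C:2]=O` are C3-C2 and C5-N1. In this step C5-C3 rises to a double bond, N1-C2 rises to a double bond, and no bond forms between atoms that are unbonded in the reactant. By its class are meant the steps of two public data sets, computed anew, that share its pattern of bonds formed, broken and changed in order between the same elements.

The reactant `C[N:1]1[C:2](=O)[CH2:3][C@H:5]1N` is a lactam in which N1, C2, C3 and C5 make up a ring of four atoms. C2 is the carbonyl carbon of the ring amide, bonded to N1, to C3 and to the oxygen outside the ring. N1 carries a methyl group as its third substituent. C3 is a methylene group with two hydrogens, placed between C2 and C5. C5 bears one hydrogen and an amino group, closes the ring back to N1, and is the one stereocentre of the molecule. The two bonds that break stand opposite each other in the drawn ring: C3-C2 and C5-N1 share no atom. Cutting both gives two fragments of two ring atoms each, one holding C5 and C3, the other holding N1 and C2. No hydrogen changes its atom, and each substituent stays where it is drawn. The first fragment is vinylamine `[CH2:3]=[CH:5]N`, with a new double bond between C5, which now bears the amino group and one hydrogen, and C3, now a methylene end. The second is methyl isocyanate `C[N:1]=[C:2]=O`, with a new double bond between N1, which keeps the methyl group, and C2, which now bears two double bonds, one to N1 and one to oxygen. The stereocentre at C5 is gone.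

Geometries from B3LYP-D3(BJ)/def2-SVP; on them electronic energies in the gas phase, barriers from the minimum at the reactant end of the path. This step's barrier reads 37.1 kcal/mol at M06-2X/def2-TZVP and 37.8 kcal/mol at ωB97M-V/def2-TZVP, a move by +0.7 kcal/mol. Among the 85 steps of its class computed alike the median move is +0.6 kcal/mol; between -0.3 kcal/mol and +1.7 kcal/mol lie eight of ten: this step lies inside that span. Add the class's median to a barrier at M06-2X/def2-TZVP: in eight of ten or more of these steps the sum lay within 1.1 kcal/mol of the barrier at ωB97M-V/def2-TZVP; on a next step of the class allow for as much. On this step itself 37.1 kcal/mol with the median added gives 37.7 kcal/mol, 0.1 kcal/mol from the 37.8 kcal/mol at ωB97M-V/def2-TZVP: within that allowance; with nothing added the two barriers lie 0.7 kcal/mol apart; this step is itself among the 85 steps counted.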